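Reading `CC[N:9]=[N+:2]=[N-:3].CC(=O)OCC[C:5]#[CH:7]>>CC[n:9]1[n:2][n:3][cH:7][c:5]1CCOC(C)=O`, the bonds to make are N9-C5 and N3-C7, and none has to break outright. As drawn, from left to right, this step is a 1,3-dipolar cycloaddition of an azide to an alkyne. The azide is ethyl azide, `CC[N:9]=[N+:2]=[N-:3]`: a chain of three nitrogens in which N9 carries the ethyl group, N2 in the middle has a formal plus charge, and N3 at the end has a formal minus charge and no substituent. The alkyne is `[CH:7]#[C:5]CCOC(C)=O`, a terminal one. Its C7 carries a hydrogen, and its inner carbon C5 carries a two-carbon chain ending in an acetate ester, attached through the ester's single-bonded oxygen. The product `CC[n:9]1[n:2][n:3][cH:7][c:5]1CCOC(C)=O` is a five-membered triazole ring with three adjacent nitrogens and two carbons, and it has no formal charges. The triple bond C5-C7 of the alkyne and the double bond N2-N3 of the azide are both ring bonds there. The ethyl group and the ester-bearing chain stand on neighbouring ring atoms, N9 and C5. The level is B3LYP-D3(BJ)/def2-SVP throughout, and the kind of energy is electronic; each barrier stands above the separated molecules; the geometries are those optimised in the gas phase, and a solvent model enters by single-point energies on them. For this step the calculation gives a barrier of 14.0 kcal/mol in a conductor-like polarizable continuum model of acetonitrile and of 13.1 kcal/mol in the SMD (solvation model based on density) continuum model of acetonitrile: a change of -0.9 kcal/mol. With 465 steps of this class counted, eight of ten shifts lie from -1.3 kcal/mol to -0.8 kcal/mol, around a median of -1.1 kcal/mol; this step belongs to those counted and lies within that span. With a further step of the class in view, the class's rule gives that step's barrier in the SMD model of acetonitrile as the one in the conductor-like model of acetonitrile less 1.1 kcal/mol, the margin being 0.3 kcal/mol (so far does the span reach from its median); the margin tells how well the one model's barrier can stand in for the other's, nothing on either model's accuracy. On the present step 14.0 kcal/mol less 1.1 kcal/mol comes out at 12.9 kcal/mol, and the calculation in the SMD model of acetonitrile has 13.1 kcal/mol; the two lie 0.2 kcal/mol apart, inside the margin; with nothing taken off the gap would be 0.9 kcal/mol. On the same geometries the more reliable ωB97M-V/def2-TZVP puts this step's gas-phase barrier 7.1 kcal/mol higher than B3LYP-D3(BJ)/def2-SVP does.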